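Which bonds change in the step `[O:6]=[CH:2]c1sc(-c2ccc(s2)-c2ccc(cc2)OC)cc1.[C:9]1SC(C)=C(C)N1C.CO>>c1(C)s[c:9]([C@@H:2](c2sc(-c3ccc(s3)-c3ccc(OC)cc3)cc2)[O-:6])[n+](c1C)C.CO`, what does its transition state look like, and how high is its barrier?

C2-C9 has to form, and no bond breaks outright; C2-O6 turns into a single bond. What happens here is an addition of an N-heterocyclic carbene to an aldehyde, with methanol beside the oxygen.

The groups on the reacting atoms can be read off the drawing. C2 is the aldehyde carbon of the substrate, and it bears a hydrogen, O6 and a sulfur-containing ring that carries the rest of the molecule. C9 is the carbene carbon of the trimethylthiazolylidene. It has no hydrogen and is bonded to the ring sulfur and to the ring nitrogen, which carries a methyl group. In the product, C2 bears its hydrogen, its ring, C9 and O6, and O6 has a negative formal charge. The positive formal charge stands on the nitrogen next to C9. C2 is a stereocentre there. The methanol is drawn unchanged on both sides.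

How far apart are C2 and C9 at the transition state? The optimised structure has C2-C9 measuring 2.09 Å in the transition structure, set against a C2-C9 distance of 1.54 Å at the end of the path.

Here, the bond orders are Wiberg values, by GFN2-xTB. How much bonding has developed in C2-C9 at the transition state, and how much double-bond character remains in C2-O6? The calculation puts a bond order of 0.35 for C2-C9 at the saddle point beside a bond order of 1.56 for C2-O6.

What is the barrier, and where does the step finish in energy? For the energies, gas-phase electronic energy is meant, counted from the reactant-side minimum; at the reactant end the molecules lie together as one complex. The origin of energies and geometries is OrbMol v2 (a neural network potential). The potential approximates ωB97M-V/def2-TZVPD. A small network taught on like steps at the potential's target DFT level adjusted the electronic energies and left the geometries unchanged. The calculation finds an activation barrier of 8.5 kcal/mol. Computed for the whole step is a reaction energy that comes to -2.2 kcal/mol between the minima at either end, where the products remain together as one complex. The barrier is counted from a single conformer and arrangement of the partners, and a lower one may exist. Not drawn is a hydrogen bond at all three points, from a hydroxyl hydrogen of the methanol to O6.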